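In the reactant `[H]/[O+]=[C:5](/CN(O)CC)[NH:9][O-:7]` the carbon C5 carries three neighbours: a protonated oxygen, drawn with a positive formal charge and doubly bonded to C5; a methylene group that leads on to a nitrogen bearing a hydroxyl and an ethyl group; and the nitrogen N9. N9 holds one hydrogen and the oxygen O7, which is drawn with a negative formal charge. O7 is thus two bonds away from C5, with N9 between them.

In the product `CCN(O)C[C:5]1(O)[O:7][NH:9]1` both formal charges are gone. The protonated oxygen has become a plain hydroxyl group on C5, and O7 is now attached to C5 as well as to N9. One new bond, C5-O7, forms, and it closes a ring of three atoms: C5, O7 and N9. The side chain with its hydroxylamine nitrogen is drawn the same on both sides.

That leaves several things open. How high is the climb to close such a ring? Where on the way does the top lie? And how long is C5-O7 at different places between the two ends?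

The conventions come ahead of any number. For the energies, what follows is electronic energy at B3LYP-D3(BJ)/def2-SVP in the gas phase wherever nothing else is named, with each barrier counted from the minimum at the reactant end of the path. For the bonding, bond orders are Wiberg bond orders in the IAO basis and charges are IAO charges.

How high is the top? The calculation gives a barrier of 38.0 kcal/mol in electronic energy above the minimum at the reactant end of the path at B3LYP-D3(BJ)/def2-SVP in the gas phase. On the same geometries the calculation also gives a barrier of 32.8 kcal/mol in electronic energy above the minimum at the reactant end of the path at ωB97M-V/def2-TZVP//B3LYP-D3(BJ)/def2-SVP in the gas phase.

Where does that top stand relative to the making of the bond? According to the calculation, the transition state comes at -2% of the stretch of the path in which the bonds change. In the calculation's terms, judged by how far the bond changes have come, the transition state is early.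

Does the path pause anywhere between the two ends? The calculation finds that the path has a single stage.

Now the walk along the path itself. The thing to watch is the gap between the charged oxygen O7 and the carbon C5, across the nitrogen that joins them. The calculation finds that 27% into the stretch of the path in which the bonds change, the electronic energy at B3LYP-D3(BJ)/def2-SVP in the gas phase stands at 32.6 kcal/mol above the minimum at the reactant end of the path; C5-O7 is 1.84 Å long (bond order 0.56).

At which place has the new bond reached the middle of its change? By the calculation, C5-O7 is half changed at 38% of the stretch of the path in which the bonds change.

What remains is the product end, where the ring of three atoms is closed and the question is what distance and what energy the molecule settles at. There the calculation finds that 100% into the stretch of the path in which the bonds change, the electronic energy at B3LYP-D3(BJ)/def2-SVP in the gas phase stands at 4.2 kcal/mol above the minimum at the reactant end of the path; C5-O7 is 1.40 Å long (bond order 0.91).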